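The groups on and next to the reacting atoms can be read from the drawing: `O=[C:9]=[CH2:3].CC(C)(C(F)(F)F)[C:2]#[CH:5]>>CC(C)(C(F)(F)F)[C:2]1=[CH:5][C:9](=O)[CH2:3]1`. As drawn, from left to right, this step is a [2+2] cycloaddition of a ketene with an alkyne to a cyclobutenone.

The ketene `[CH2:3]=[C:9]=O` offers two reacting carbons joined by a double bond. C9 carries a doubly bonded oxygen and no hydrogen, and C3 is a methylene end with two hydrogens. That oxygen takes no new bond in this step: the carbon-oxygen double bond is drawn the same on both sides of the arrow. The alkyne `[CH:5]#[C:2]C(C)(C)C(F)(F)F` offers its two reacting carbons as the triple bond C5-C2. C5 is the terminal carbon and carries one hydrogen. C2 carries no hydrogen and is bonded to a quaternary carbon, which in turn bears two methyl groups and a trifluoromethyl group. That quaternary carbon stands between C2 and the trifluoromethyl carbon, and none of its bonds changes in the step.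

Two bonds form, one at each end of the pair of molecules. C3-C2 joins the methylene end of the ketene to the substituted carbon of the alkyne. C9-C5 joins the carbonyl carbon to the terminal carbon of the alkyne. The labels fix this pairing, with the methylene carbon on the substituted carbon and the carbonyl carbon on the terminal one. C3-C9 drops to a single bond. C5-C2, a triple bond in the alkyne, is a double bond in the product.

The product `CC(C)([C:2]1=[CH:5][C:9](=O)[CH2:3]1)C(F)(F)F` holds a new four-membered ring of C2, C5, C9 and C3, all of them carbon. Its ring carbonyl is C9, its ring methylene is C3, and its double bond carries the one hydrogen on C5 and the quaternary side chain on C2.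

Counted from the separated molecules; in this class two molecules meet at the saddle point; all at B3LYP-D3(BJ)/def2-SVP, geometries and harmonic frequencies too, as ideal gases at 298.15 K and 1 atm each. From electronic to Gibbs free energy a barrier adds three changes: zero-point energy, thermal enthalpy, and entropy times minus the temperature. A correction of +13.1 kcal/mol leads from 22.6 kcal/mol in electronic energy to 35.7 kcal/mol in free energy. The entropy term alone comes to +12.2 kcal/mol: at the saddle point two molecules move as one unit, and free motion has turned into vibration. Over 70 counted reactions of the class: a median of +11.9 kcal/mol, +10.2 kcal/mol to +13.6 kcal/mol for four in five; here it lies inside that range. Adding 11.9 kcal/mol to the electronic barrier of each of these reactions gave the one in free energy to within 1.7 kcal/mol in at least four cases in five: the margin to keep. Here: 22.6 kcal/mol plus 11.9 kcal/mol makes 34.5 kcal/mol, against 35.7 kcal/mol computed: 1.2 kcal/mol apart, inside the margin.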